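`Br[c:6]1[n:2][n:7][cH:8][n:11][n:3]1.CO[C:10]#[CH:5]`

What happens to the cycloaddition of methoxyacetylene on a tetrazine ring when the bromine on C6 is swapped for a 4-bromophenyl group?

Start with the drawing of the bromo member: `Br[c:6]1[n:2][n:7][cH:8][n:11][n:3]1.CO[C:10]#[CH:5]>>CO[C:10]1=[CH:5][C@:6]2(Br)[N:2]=[N:7][C@H:8]1[N:11]=[N:3]2`. The ring carries bromine on C6 and a hydrogen on C8. On the alkyne, C10 carries the methoxy group and C5 carries a hydrogen. The other member, `Brc1ccc(-[c:6]2[n:2][n:7][cH:8][n:11][n:3]2)cc1`, has the 4-bromophenyl group on C6, and it meets the same alkyne, `[CH:5]#[C:10]OC`. Two bonds form in each member, C6-C5 and C8-C10. The group that varies sits directly on an atom that gains a bond.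

From these structures the forecaster reasoned that electron density would flow from the alkyne into the ring. It reasoned that anything pulling down the acceptor level of the ring should lower the barrier. A bromine on C6 was thought to withdraw strongly through the bonds and to make C6 more electrophilic. The forecaster argued that the 4-bromophenyl group would withdraw only mildly and would lose some conjugation with the ring as C6 rehybridized. The forecaster expected the lower barrier for the bromo member, and it guessed a clear gap between the two.

What follows is electronic energy at ωB97M-V/def2-TZVP on geometries from B3LYP-D3(BJ)/def2-SVP in the gas phase, with each barrier counted from the separated molecules, wherever nothing else is named. On the order of the two members, the blind forecast that the bromo member would have the lower barrier holds: the barrier in electronic energy above the separated molecules at ωB97M-V/def2-TZVP//B3LYP-D3(BJ)/def2-SVP in the gas phase for the 4-bromophenyl member, 17.5 kcal/mol, is higher than that for the bromo member, 15.9 kcal/mol. The blind forecast of 2.5 kcal/mol for the gap by which the bromo member would lie below the other, both barriers taken in electronic energy above the separated molecules at ωB97M-V/def2-TZVP//B3LYP-D3(BJ)/def2-SVP in the gas phase, came out 0.9 kcal/mol too large, which counts as a hit. Going from one member to the other, the barrier in electronic energy above the separated molecules at ωB97M-V/def2-TZVP//B3LYP-D3(BJ)/def2-SVP in the gas phase of the 4-bromophenyl member lies 1.6 kcal/mol above that of the bromo member. Beside these stands a second pair of barriers: the barrier in electronic energy above the separated molecules at B3LYP-D3(BJ)/def2-SVP in the gas phase for the bromo member, 12.3 kcal/mol, is lower than that for the 4-bromophenyl member, 14.1 kcal/mol.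

Now look inside each transition state, one bond at a time. By bond order is meant the Wiberg bond order in the IAO basis, by charge the IAO charge, at B3LYP-D3(BJ)/def2-SVP. The transition state is early in both members. The varied group stands on C6. The bond to ask about next is C6-C5, the new bond at that atom. C6-C5 at the transition state of the 4-bromophenyl member, 2.09 Å, is shorter than that bond at the transition state of the bromo member, 2.23 Å. The other new bond is C8-C10, on the far side of the ring from the varied group. C8-C10 at the transition state of the 4-bromophenyl member, 2.23 Å, is longer than that bond at the transition state of the bromo member, 2.15 Å.

Now compare the two bonds inside each member. In the bromo member, C6-C5 at the transition state of the bromo member, 2.23 Å, is longer than C8-C10, 2.15 Å, and C8-C10 and C6-C5 are about equally far along at the transition state of the bromo member. In the 4-bromophenyl member, C8-C10 at the transition state of the 4-bromophenyl member, 2.23 Å, is longer than C6-C5, 2.09 Å.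

Next come the charges on the two ring carbons that take the new bonds. At C6, the charge on C6 at the transition state of the bromo member, 0.11 e, is more negative than that at the transition state of the 4-bromophenyl member, 0.20 e. At C8, the charge on C8 at the transition state of the 4-bromophenyl member, 0.02 e, is more negative than that at the transition state of the bromo member, 0.05 e. On the alkyne carbons, the two members are about the same in the charge on C5 and the charge on C10, all at the transition state.

Where does the step end? The bromo member closes to `CO[C:10]1=[CH:5][C@:6]2(Br)[N:2]=[N:7][C@H:8]1[N:11]=[N:3]2` and the 4-bromophenyl member to `CO[C:10]1=[CH:5][C@:6]2(c3ccc(Br)cc3)[N:2]=[N:7][C@H:8]1[N:11]=[N:3]2`, with C6 and C8 now bridged by the former alkyne carbons. For the energies of those two ends, the reaction energy in electronic energy between the separate, relaxed molecules of the two sides at ωB97M-V/def2-TZVP//B3LYP-D3(BJ)/def2-SVP in the gas phase for the 4-bromophenyl member, -46.1 kcal/mol, is higher than that for the bromo member, -49.8 kcal/mol.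

Which bond distance at the transition state goes with the barrier in this pair?

In this pair the lower barrier in electronic energy above the separated molecules at ωB97M-V/def2-TZVP//B3LYP-D3(BJ)/def2-SVP in the gas phase goes with the shorter C8-C10 distance at the transition state.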